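The forecaster could see the two drawn structures, the list of bonds that change, the method and the medium; no energy, no length and no bond order of the calculation lay before it. The reactant is `[H]/[N:9]=[C:2]([C:3]#N)/[C:4](C)=[N:1]/N` and the product is `C[C:4]([N:1](N)[C:3]#N)=[C:2]=[NH:9]`. In the reactant the cyano carbon C3 is bonded to C2, which also carries the imine nitrogen N9. C2 is joined to C4, which bears a methyl group and a double bond to N1, and N1 bears an amino group. In the product the cyano group stands on N1. The new bond is N1-C3, which forms, and C2-C3 breaks. In the drawing C4-C2 rises to a double bond, and C4-N1 drops to a single bond. The atoms N1, C3, C2 and C4 make up the four-membered ring of the transition state, and N9 lies outside that ring.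

The forecaster pictured a bridged arrangement in which the cyano carbon would be partly bonded to both ends of the chain at once. It reasoned that a cyano group should migrate readily, since its carbon could take up electron density while bridging. The forecaster thought that the amino group on N1 would help that nitrogen capture C3. The lone pair on N9 and the methyl group on C4 were expected to support the chain during the shift. Against these helps the forecaster reasoned that a strong carbon-carbon bond would have to break and that a cumulene would have to form. From this balance it guessed its barrier. The forecaster argued that the bridging geometry should keep both partial bonds stretched to a similar degree, with the breaking bond expected to be slightly the longer one. The position of the saddle point along the path was guessed to be central.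

The geometry of the optimised saddle point comes first. The migrating carbon stands between its old and its new partner, and the new bond shows an N1-C3 distance of 1.49 Å at the transition state, on the way to an N1-C3 distance of 1.34 Å at the product end of the path. On this length, the blind forecast of 1.90 Å for N1-C3 at the transition state is 0.41 Å longer than the calculated value. The old bond starts from a C2-C3 distance of 1.46 Å at the reactant end of the path, and the saddle point has a C2-C3 distance of 1.88 Å at the transition state. The forecast of 1.98 Å for C2-C3 is 0.10 Å longer than the calculated value and counts as a hit.

How far each bond has come is a question of bond orders; here bond orders are Wiberg bond orders in the IAO basis and charges are IAO charges, at B3LYP-D3(BJ)/def2-SVP. The calculation finds an N1-C3 bond order of 0.87 at the transition state and a C2-C3 bond order of 0.46. Expressed as progress, N1-C3 stands at 74% of its change in bond order, and C2-C3 stands at 55% of its change in bond order. The chain beside the migrating group carries a C4-C2 bond order of 1.34, a C4-N1 bond order of 1.24 and a C2-N9 bond order of 1.91. For the pair of sigma bonds, the two forming and breaking bonds have made 65% of their change in bond order on average, and along the path the bonds change in one stage. As to where the saddle point lies, the blind forecast that the transition state would be central does not hold: the saddle point is late.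

The energy remains. Throughout, energies are given in electronic energy at ωB97M-V/def2-TZVP//B3LYP-D3(BJ)/def2-SVP in the gas phase, unless something else is named, and a barrier is counted from the minimum at the reactant end of the path. The two minima are connected by a reaction energy of 31.3 kcal/mol in electronic energy between the minima at the two ends of the path at ωB97M-V/def2-TZVP//B3LYP-D3(BJ)/def2-SVP in the gas phase. The migration of the cyano group has a barrier in electronic energy above the minimum at the reactant end of the path at ωB97M-V/def2-TZVP//B3LYP-D3(BJ)/def2-SVP in the gas phase that comes to 75.6 kcal/mol. For the height of the climb, the blind forecast of 42.0 kcal/mol for the barrier in electronic energy above the minimum at the reactant end of the path at ωB97M-V/def2-TZVP//B3LYP-D3(BJ)/def2-SVP in the gas phase lies 33.6 kcal/mol under the calculated value.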